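`CC(=O)O[C:5]1=[CH:2][C:3](=O)[C@@H:6]1F`

What sits on the atoms that react? An acetate group, joined through its ester oxygen, sits on C5, and C6 carries a fluorine and a hydrogen. C2 carries one hydrogen, and C3 carries a carbonyl oxygen. The reaction as drawn is `CC(=O)O[C:5]1=[CH:2][C:3](=O)[C@@H:6]1F>>CC(=O)O/[C:5]([CH:2]=[C:3]=O)=[CH:6]/F`.

The step drawn here, read from left to right, is an electrocyclic ring opening of a cyclobutenone to a vinylketene.

What is the reactant? The molecule `CC(=O)O[C:5]1=[CH:2][C:3](=O)[C@@H:6]1F` has a ring of four carbon atoms, with one carbon-carbon double bond and one ketone carbonyl in that ring. Going round it, C5 is double-bonded to C2, C2 is bonded to C3, C3 is bonded to C6, and C6 closes the ring back to C5. The carbonyl carbon C3 therefore stands between C2, which bears hydrogen, and C6, which bears fluorine. C6 is also the one stereocentre of the reactant as drawn.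

Which bonds change? C3-C6 breaks, and it is the one ring bond that is lost. C2-C5 drops to a single bond. C3-C2 rises to a double bond, and C5-C6 rises to a double bond. No new bond forms between atoms that were apart in the reactant. The acetate group and the fluorine stay on their carbons.

What is new in the product? The molecule `CC(=O)O/[C:5]([CH:2]=[C:3]=O)=[CH:6]/F` is an open chain. Its C3 now bears a ketene unit's two double bonds, one to C2 and one to oxygen. Its C6 is now an alkene carbon, with the fluorine trans to the acetate oxygen as drawn.

The geometries come from B3LYP-D3(BJ)/def2-SVP; the barriers, electronic energies in the gas phase, count from the reactant at its lowest located minimum. 32.4 kcal/mol at B3LYP/def2-SVP, 31.7 kcal/mol at B3LYP-D3(BJ)/def2-SVP: this step's barrier moves by -0.7 kcal/mol between the two. For that change the class's median is -0.5 kcal/mol over 578 steps computed alike; eight of ten lie between -1.3 kcal/mol and +0.1 kcal/mol; this step lies inside that span. The class's median move, -0.5 kcal/mol, is small: what counts on a next step of this class computed alike is the allowance: the barrier at B3LYP/def2-SVP with the median added came within 0.8 kcal/mol of the barrier at B3LYP-D3(BJ)/def2-SVP in eight of ten or more of these steps. On this step itself 32.4 kcal/mol with the median added gives 31.9 kcal/mol, 0.2 kcal/mol from the 31.7 kcal/mol at B3LYP-D3(BJ)/def2-SVP: within that allowance.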